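How high is the barrier for this step, and how much does the number depend on the level of theory?

Let's start with the drawing: `[H]/N=[C:6](\N)[C:7](=O)[CH3:3]>>O=[C:7]=[CH2:3].[H]/N=[CH:6]\N`. On the left, C6 carries an imine nitrogen and an amino group. Next to it stands C7, the carbonyl carbon. C7 also bears a methyl group, whose carbon is C3, and H3 is one of the hydrogens on C3.

Now compare the two sides of the arrow. C6-H3 forms, C3-H3 breaks, C6-C7 breaks and C3-C7 rises to a double bond. All of this happens in the same step, and one molecule becomes two. At the saddle point the reacting atoms form a ring of four atoms: C3, C7, C6 and H3.

The saddle point and the minima on both sides were optimised at B3LYP-D3(BJ)/def2-SVP. The levels B3LYP/def2-SVP and M06-2X/def2-TZVP are single points on those geometries. That leaves three questions. What barrier does each level give? What reaction energy does each level give? And how large is each shift against the geometry's own level?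

For the energies, the level is B3LYP-D3(BJ)/def2-SVP in the gas phase and the energies are given in electronic energy, unless something else is named; a barrier is counted from the minimum at the reactant end of the path. The step faces an 85.7 kcal/mol barrier in electronic energy above the minimum at the reactant end of the path at B3LYP-D3(BJ)/def2-SVP in the gas phase. The first single point gives the step an 85.9 kcal/mol barrier in electronic energy above the minimum at the reactant end of the path at B3LYP/def2-SVP//B3LYP-D3(BJ)/def2-SVP in the gas phase. The second single point gives it an 87.1 kcal/mol barrier in electronic energy above the minimum at the reactant end of the path at M06-2X/def2-TZVP//B3LYP-D3(BJ)/def2-SVP in the gas phase.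

Now the other end of the path. The geometry's own level gives the step a 30.0 kcal/mol reaction energy in electronic energy between the minima at the two ends of the path at B3LYP-D3(BJ)/def2-SVP in the gas phase. The first single point gives a 29.1 kcal/mol reaction energy in electronic energy between the minima at the two ends of the path at B3LYP/def2-SVP//B3LYP-D3(BJ)/def2-SVP in the gas phase. The second gives a 27.9 kcal/mol reaction energy in electronic energy between the minima at the two ends of the path at M06-2X/def2-TZVP//B3LYP-D3(BJ)/def2-SVP in the gas phase.

Back to the barrier, then. What does the dispersion term do to it? At B3LYP-D3(BJ)/def2-SVP, in electronic energy, the D3(BJ) dispersion term moves the barrier, counted from the minimum at the reactant end of the path, by 0.3 kcal/mol, which counts as about the same. And what separates the remaining level from the geometry's own? Set against B3LYP-D3(BJ)/def2-SVP, M06-2X/def2-TZVP//B3LYP-D3(BJ)/def2-SVP raises the barrier, counted from the minimum at the reactant end of the path, by 1.5 kcal/mol, both in electronic energy in the gas phase.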